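Question: which bonds does this step make and break, and what does its reaction energy come to?

The reactant `CC(=O)N(C)[C:3]#[C:1][CH2:5][O:4][CH:8]=[CH2:7]` is an alkyne with an amide nitrogen, bearing an acetyl and a methyl group, on C3 and a methylene carbon, C5, on C1; C5 carries O4 of a vinyl ether, whose methylene end is C7. The product `CC(=O)N(C)[C:3]([CH2:7][CH:8]=[O:4])=[C:1]=[CH2:5]` is an allene over C3, C1 and C5, with the amide nitrogen on C3 and a terminal methylene at C5, and it is an aldehyde too, with a chain of C7, C8 and O4 hanging from C3.

As drawn, from left to right, this step is a propargyl Claisen-type [3,3]-sigmatropic rearrangement to an allene.

In the reactant, the atoms C3, C1, C5, O4, C8 and C7 make up a chain of six, with C3 and C7 at its two ends. The new bond on the product side is C7-C3, which joins those ends. O4-C5 breaks, which parts the chain between C5 and O4. C8-O4 rises to a double bond, the carbonyl of the aldehyde, and C7-C8 drops to a single bond. C5-C1 rises to a double bond. C1-C3, drawn triple in the reactant, is drawn double in the product.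

The class is one in which one molecule becomes another; for both reaction energies the reactant side's energy is taken off the product side's: a difference between the reactant and the product, each at its lowest located minimum; a single level serves throughout, B3LYP-D3(BJ)/def2-SVP in the gas phase, for geometries and harmonic frequencies too. The correction of this step is -0.8 kcal/mol: its reaction energy is -21.0 kcal/mol in electronic energy and -21.8 kcal/mol with zero-point energy. The correction is a change in zero-point energy, the energy that every vibration keeps even at absolute zero: no molecule is gained or lost here, so the correction reflects stiffer or softer vibrations, not more or fewer of them. Over all 14,077 computed steps in which one molecule becomes another, whatever their class, none larger than 26 non-hydrogen atoms, the middle one of the corrections is 0.0 kcal/mol; four in five stay between -0.9 kcal/mol and +1.8 kcal/mol; without a class to go by, the estimate is the electronic reaction energy itself, give or take 1.8 kcal/mol. Narrowed to this class (197 counted steps) the median correction is -0.9 kcal/mol and four in five fall between -1.2 kcal/mol and -0.3 kcal/mol; this step lies inside that range. The class's rule gives a further step's reaction energy with zero-point energy as its electronic reaction energy less 0.9 kcal/mol, give or take 0.6 kcal/mol, that range's farthest reach from its median; such a margin covers the correction alone and says nothing of how accurate either reaction energy is. On this step the coarser rule adds nothing: -21.0 kcal/mol against -21.8 kcal/mol computed, 0.8 kcal/mol apart, inside the coarser rule's margin of 1.8 kcal/mol. By the class's rule the estimate is -21.0 kcal/mol less 0.9 kcal/mol, or -21.9 kcal/mol: a gap of 0.1 kcal/mol to the computed -21.8 kcal/mol, inside that rule's margin of 0.6 kcal/mol; here the class's rule comes nearer.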